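In the reactant `[CH2:3]=[C:7](/[CH:6]=[CH:4]\[CH3:2])Oc1ccccc1` a chain of five carbons carries the whole event. C3 is a terminal methylene carbon, doubly bonded to C7. C7 bears the phenoxy group through its oxygen and is singly bonded to C6. C6 and C4 share the second double bond, drawn cis, and C4 carries the methyl carbon C2, from which H2 departs. In the product `[CH2:2]=[CH:4]/[CH:6]=[C:7](\[CH3:3])Oc1ccccc1` the hydrogen sits on C3, now a methyl carbon, and C2 is the terminal methylene end. With labels, the step reads `c1ccc(O[C:7](=[CH2:3])/[CH:6]=[CH:4]\[CH3:2])cc1>>c1ccc(O/[C:7]([CH3:3])=[CH:6]/[CH:4]=[CH2:2])cc1`. H2-C2 breaks and H2-C3 forms. Along the chain, C2-C4 rises to a double bond, C4-C6 drops to a single bond, C6-C7 rises to a double bond, and C7-C3 drops to a single bond. The phenoxy group stays on C7 throughout, an atom that neither gives nor receives the hydrogen.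

From the structures alone, the forecaster reasoned that the cis double bond would already place C2 and C3 near each other. It reasoned that the barrier would come from holding the hydrogen partly detached from one carbon while only partly attached to the other, and it expected the phenoxy group to trim that cost slightly. The forecaster judged reactant and product to be close in energy and the two carbon termini to be alike in character. The two bonds to H2 should then change in step, with the hydrogen roughly midway at the top. A path without any plateau on the way was expected as well.

Following the path requires conventions: the level is B3LYP-D3(BJ)/def2-SVP in the gas phase and the energies are given in electronic energy, unless something else is named; a barrier is counted from the minimum at the reactant end of the path. For the bonding descriptors, charges are IAO charges and bond orders are Wiberg bond orders in the IAO basis.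

The place to look at the reactant end of the bond-changing stretch is the pair of contacts of H2 with its two carbons: at 3% of the stretch of the path in which the bonds change the electronic energy at B3LYP-D3(BJ)/def2-SVP in the gas phase is 13.3 kcal/mol above the minimum at the reactant end of the path, with H2-C3 at 2.03 Å (bond order 0.05), H2-C2 at 1.11 Å (0.89). From there the eye stays on the same two distances, and the next thing to check is the mirror position near the product end, where at 97% of that stretch the energy is 13.8 kcal/mol, with H2-C3 at 1.11 Å (bond order 0.89), H2-C2 at 2.03 Å (0.05).

How high is the summit between these two points? The computed profile shows a 33.2 kcal/mol barrier in electronic energy above the minimum at the reactant end of the path at B3LYP-D3(BJ)/def2-SVP in the gas phase. A single-point energy on the same geometries yields a 37.5 kcal/mol barrier in electronic energy above the minimum at the reactant end of the path at ωB97M-V/def2-TZVP//B3LYP-D3(BJ)/def2-SVP in the gas phase. On the height, the blind forecast of 34.0 kcal/mol for the barrier in electronic energy above the minimum at the reactant end of the path at B3LYP-D3(BJ)/def2-SVP in the gas phase was 0.8 kcal/mol too high, which counts as a hit.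

Where does the summit lie within the stretch? In the calculation, the transition state lies at 50% of the stretch of the path in which the bonds change, and H2-C2 and H2-C3 are about equally far along at the transition state. The blind forecast that the transition state would be central holds: judged by how far the bond changes have come, the transition state is central.

The sequence of the two bonds to H2 is a finer matter. Two markers are available: H2-C2 reaches half of its change at 49% of the stretch of the path in which the bonds change, and H2-C3 reaches half of its change at 51% of that stretch. As to the sequence, the blind forecast that the two bonds would change together along the path is left without a verdict here.

Regarding the overall form of the profile, the forecast that the path would run in one stage holds: the path has a single stage.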